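Let us take a chain with two double bonds today, and start with what you can read straight off the drawing. The reactant is `COC(OC)/[CH:9]=[CH:2]/[CH2:8][CH2:4]/[CH:1]=[CH:6]/C`. Look at the ends of the reacting chain. C9 carries a carbon that bears two methoxy groups. C6 carries a methyl group. Between them run six carbons: C9 is doubly bonded to C2, C2 is joined to the methylene C8, C8 to the methylene C4, C4 to C1, and C1 is doubly bonded to C6.

Now the product, `COC(OC)[C@H:9]([C@H:6](C)[CH:1]=[CH2:4])[CH:2]=[CH2:8]`. What has happened? C6-C9 forms, and C4-C8 breaks. C1-C4 rises to a double bond, and so does C8-C2. C6-C1 drops to a single bond, and C2-C9 does likewise. The two methylene carbons end up as terminal alkene carbons, while C6 and C9 become neighbouring stereocentres, one with the methyl group and one with the dimethoxymethyl group. At the transition state the reacting atoms form a ring of six atoms, and its shape is a boat.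

That leaves you with three questions. Where on the path does the transition state lie? Do the new bond and the old bond change in one go or in sequence? And how high is the barrier?

Before we walk along the path, two conventions. For what we count, the bond orders are of Wiberg's kind, in the IAO basis and the charges are IAO charges. For the energies, the level is B3LYP-D3(BJ)/def2-SVP in the gas phase and the energies are given in electronic energy, unless something else is named; a barrier is counted from the minimum at the reactant end of the path.

Start on the reactant side and keep your eyes on two distances only, the one between the methylene carbons and the one between the substituted ends. The calculation finds that at 26% of the stretch of the path in which the bonds change the electronic energy at B3LYP-D3(BJ)/def2-SVP in the gas phase is 31.5 kcal/mol above the minimum at the reactant end of the path, with C6-C9 at 2.50 Å (bond order 0.12), C4-C8 at 2.01 Å (0.69).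

Where is the top? In the computed path the transition state lies at 50% of the stretch of the path in which the bonds change. Look at the same two contacts there: at 50% of the stretch of the path in which the bonds change the electronic energy at B3LYP-D3(BJ)/def2-SVP in the gas phase is 39.0 kcal/mol above the minimum at the reactant end of the path, with C6-C9 at 2.28 Å (bond order 0.38), C4-C8 at 2.32 Å (0.33).

Now go on toward the product end, and ask yourself what is left of the old link between the methylenes and how close the two stereocentres have come. There at 97% of that stretch the energy is 21.7 kcal/mol, with C6-C9 at 1.74 Å (bond order 0.86), C4-C8 at 2.75 Å (0.02).

Which bond sets the sequence, then? As for the order, along the path C4-C8 changes before C6-C9. You can pin this to places on the path: C4-C8 is half changed at 39% of the stretch of the path in which the bonds change, and C6-C9 is half changed at 57% of that stretch.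

Does the path pause anywhere between the two changes? According to the calculation, the path runs in one stage.

Last, the height. The climb along the path we have just walked is a barrier in electronic energy above the minimum at the reactant end of the path at B3LYP-D3(BJ)/def2-SVP in the gas phase that comes to 39.0 kcal/mol. A second energy evaluation on the same geometries yields a barrier in electronic energy above the minimum at the reactant end of the path at ωB97M-V/def2-TZVP//B3LYP-D3(BJ)/def2-SVP in the gas phase that comes to 47.4 kcal/mol.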